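In `C[C:1](C)=[N+:8]=[N-:5]` the carbon C1 carries two methyl groups and is double-bonded to N8, which bears the formal positive charge; the terminal nitrogen N5 bears the negative one. In `[CH2:3]=[C:6](C)C=O` the atom C3 is an unsubstituted methylene end, while C6 holds a methyl group and a formyl group.

Which bonds must change? C1-C3 forms and N5-C6 forms, so a ring closes. The product `C[C:1]1(C)[CH2:3][C@@:6](C)(C=O)[N:5]=[N:8]1` is a five-membered ring with a nitrogen-nitrogen double bond. As drawn, C1-N8 drops to a single bond and C3-C6 drops to a single bond. At the saddle point that the calculation located, the carbonyl of the formyl group lies s-cis to the reacting C3-C6 double bond.

How high would the climb be, judged from the structures alone? The forecaster reasoned that the formyl group stays conjugated with the alkene and could steady negative charge growing at C6. It thought that the two methyl groups on the diazo carbon should make that partner more nucleophilic and bring the barrier down. The quaternary centre arising at C6 was expected to cost something in return.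

What would the reaction energy be? The forecaster argued that two pi bonds are traded for two sigma bonds and that a diazo compound is a high-energy species, so a strongly negative value was expected.

A convention comes before any number: the level is ωB97M-V/def2-TZVP//B3LYP-D3(BJ)/def2-SVP in the gas phase and the energies are given in electronic energy, unless something else is named; a barrier is counted from the separated molecules.

For the bare climb to the saddle point the calculation finds a 6.9 kcal/mol barrier in electronic energy above the separated molecules at ωB97M-V/def2-TZVP//B3LYP-D3(BJ)/def2-SVP in the gas phase. On the height of that climb, the blind forecast of 13.0 kcal/mol for the barrier in electronic energy above the separated molecules at ωB97M-V/def2-TZVP//B3LYP-D3(BJ)/def2-SVP in the gas phase was 6.1 kcal/mol too high.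

Across the whole step the two sides are separated by a reaction energy in electronic energy between the separate, relaxed molecules of the two sides at ωB97M-V/def2-TZVP//B3LYP-D3(BJ)/def2-SVP in the gas phase that comes to -39.9 kcal/mol. The blind forecast of -40.0 kcal/mol for the reaction energy in electronic energy between the separate, relaxed molecules of the two sides at ωB97M-V/def2-TZVP//B3LYP-D3(BJ)/def2-SVP in the gas phase was 0.1 kcal/mol too low, which counts as a hit.

What does the same saddle point give in the other kinds of energy? With the vibrational ground level included, the optimised structures yield an 8.4 kcal/mol barrier in electronic energy with zero-point energy above the separated molecules at ωB97M-V/def2-TZVP//B3LYP-D3(BJ)/def2-SVP in the gas phase.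

The enthalpy of activation is the difference in heat content between the saddle point and the starting molecules, thermal motion and the pressure-volume term included.

For this step it appears as a 7.7 kcal/mol barrier in enthalpy above the separated molecules at ωB97M-V/def2-TZVP//B3LYP-D3(BJ)/def2-SVP in the gas phase, and going from electronic energy to enthalpy at B3LYP-D3(BJ)/def2-SVP in the gas phase moves the barrier, counted from the separated molecules, by 0.7 kcal/mol, which counts as about the same.

Next comes the free energy: going from electronic energy to free energy (harmonic, 1 atm) at B3LYP-D3(BJ)/def2-SVP in the gas phase raises the barrier, counted from the separated molecules, by 14.4 kcal/mol. The harmonic treatment leaves a 21.4 kcal/mol barrier in free energy (harmonic, 1 atm) above the separated molecules at ωB97M-V/def2-TZVP//B3LYP-D3(BJ)/def2-SVP in the gas phase.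

How are the softest vibrations handled? A second treatment of them leads to a 21.7 kcal/mol barrier in free energy (low modes after Grimme, 1 atm) above the separated molecules at ωB97M-V/def2-TZVP//B3LYP-D3(BJ)/def2-SVP in the gas phase.

Which standard state is meant? With the other one, the same treatment of the soft vibrations has a 19.8 kcal/mol barrier in free energy (low modes after Grimme, 1 M) above the separated molecules at ωB97M-V/def2-TZVP//B3LYP-D3(BJ)/def2-SVP in the gas phase.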